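`C[N+:5](=[CH2:8])[CH-:7]/[CH:4]=[C:1](/c1ccccc1F)[CH3:2]`

H2-C8 and H2-C2 are the bonds to be made and broken in `C[N+:5](=[CH2:8])[CH-:7]/[CH:4]=[C:1](/c1ccccc1F)[CH3:2]>>C[N:5]([CH3:8])/[CH:7]=[CH:4]\[C:1](c1ccccc1F)=[CH2:2]`. As drawn, from left to right, this step is a [1,6] shift of hydrogen from a methyl group, cis to the dipole on the far carbon of the vinyl group, to the methylene end of a vinyl azomethine ylide, giving an N-methyl-1-aminodiene. H2-C8 is new on the product side, and H2-C2 is gone. The reactant, `[CH2:8]=[N+:5](C)[CH-:7]/[CH:4]=[C:1](\[CH3:2])c1ccccc1F`, has a positively charged nitrogen, N5, which carries a methyl group, has a double bond to the methylene carbon C8 and has a single bond to C7. C7 bears the formal negative charge and one hydrogen, and it is joined to C4. C4 bears one hydrogen and has a double bond to C1. C1 carries an ortho-fluorophenyl group and the methyl carbon C2, which holds H2. Across the C1-C4 double bond, C2 stands on the same side as C7. The product, `[CH2:2]=[C:1](/[CH:4]=[CH:7]\[N:5](C)[CH3:8])c1ccccc1F`, has no formal charges. Its nitrogen N5 is an amine nitrogen bonded to two methyl groups and to C7, and one of these methyl groups is C8, which now holds the former H2. N5-C8 drops to a single bond, and C1-C4 drops to a single bond. C4-C7 rises to a double bond, with N5 and C1 cis across it. C2-C1 rises to a double bond, which makes C2 a terminal methylene carbon on the carbon bearing the fluorophenyl group. The energies are electronic, in the gas phase; both levels are run on one set of geometries, from B3LYP-D3(BJ)/def2-SVP; reaction energies are differences between the reactant and the product, each at its lowest located minimum. From B3LYP-D3(BJ)/def2-SVP to ωB97M-V/def2-TZVP this step's reaction energy goes from -17.6 kcal/mol to -23.3 kcal/mol: the reaction energy shifts by -5.7 kcal/mol. Over 127 counted steps of this class, the shift has its median at -4.5 kcal/mol; -5.7 kcal/mol to -3.3 kcal/mol holds eight of ten; this step is among those counted and lies at the lower end of that span. With a further step of this class in hand, the class's rule gives that step's reaction energy at ωB97M-V/def2-TZVP as the one at B3LYP-D3(BJ)/def2-SVP less 4.5 kcal/mol, with a margin of 1.2 kcal/mol, as far as that span reaches from the median; that margin is on the change of level alone. For this step the rule yields -17.6 kcal/mol less 4.5 kcal/mol, that is -22.1 kcal/mol, against -23.3 kcal/mol at ωB97M-V/def2-TZVP, 1.2 kcal/mol away, inside the margin; taken over unchanged, the value at B3LYP-D3(BJ)/def2-SVP would lie 5.7 kcal/mol from the one at ωB97M-V/def2-TZVP.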